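In `N[C:8]1([OH:7])C(N[C:9](O)=[O:3])C[CH2:5]1>>N[C:8](C1C[CH2:5][C:9](O)([OH:3])N1)=[O:7]`, C9-C5 and O3-H7 have to be made, and C5-C8 and O7-H7 have to be broken. A carbon-carbon bond forms, a hydrogen-oxygen bond forms, a carbon-carbon bond breaks, a hydrogen-oxygen bond breaks, a carbon-oxygen single bond becomes a double bond and a carbon-oxygen double bond becomes a single bond: this pattern the step shares with the other members of its class, steps that start from one molecule, all from two public data sets, all recomputed alike. In the steps of one class the same bonds change and the same ones share an atom; the members have at most 10 non-hydrogen atoms. The reactant and the product are isomers, each with ten non-hydrogen atoms. The reactant is a cyclobutane, a four-membered carbocycle. Its ring atom C8 carries an amino group and the hydroxyl group of O7 and H7, and so bears no hydrogen of its own. Within the ring, C8 is bonded to the methylene carbon C5 and to a methine carbon. That methine carbon bears the nitrogen of a carbamic acid group, in which C9 holds the doubly bonded O3 and another hydroxyl group. The remaining ring member is an unlabelled methylene carbon, bonded to C5 and to the methine carbon. The reacting atoms are C9, C5, C8, O7, H7 and O3, and at the saddle point they form a ring of six atoms. In the product the four-membered ring is gone, and C9-C5 closes a new five-membered ring made up of the former carbamic nitrogen, C9, C5, the unlabelled methylene carbon and the methine carbon. C8-O7 rises to a double bond, which makes C8, now outside the ring, the carbonyl carbon of a primary amide group on the methine carbon. C9-O3 drops to a single bond, and C9 now bears two hydroxyl groups, the ring nitrogen and C5. Counted from the minimum at the reactant end of the path: electronic energies, gas phase, geometries from B3LYP-D3(BJ)/def2-SVP throughout. Between B3LYP/def2-SVP and B3LYP-D3(BJ)/def2-SVP this step's barrier moves by -1.9 kcal/mol: from 59.8 kcal/mol to 57.9 kcal/mol. That move has a median of -0.9 kcal/mol in its class (178 steps computed alike) and runs from -1.9 kcal/mol to 0.0 kcal/mol in eight of ten: this step lies at the lower edge of that span. Here the allowance outweighs the class's median move, -0.9 kcal/mol; for a next step of this class computed alike, add the class's median to its barrier at B3LYP/def2-SVP and allow 1.0 kcal/mol either way for the barrier at B3LYP-D3(BJ)/def2-SVP: it held in eight of ten or more of these steps. Taken as it is, this step's barrier at B3LYP/def2-SVP misses the one at B3LYP-D3(BJ)/def2-SVP by 1.9 kcal/mol; once the median is added the distance is 1.0 kcal/mol (the sum: 58.9 kcal/mol): within the allowance. This step is itself among the 178 steps counted.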